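`CC(C)(C)[CH:7]=[N+:4]=[N-:5].N#C[C:3]#[C:6]C#N`

A tert-butyl group and one hydrogen sit on C7, the carbon of the diazo unit. From C7 the chain continues through N4, the central nitrogen with a formal positive charge, to the terminal N5 with a formal negative charge. In the partner, C3 and C6 are the two carbons of the triple bond, and each bears one cyano group. The two ends of this alkyne are alike as drawn. The reaction as drawn is `CC(C)(C)[CH:7]=[N+:4]=[N-:5].N#C[C:3]#[C:6]C#N>>CC(C)(C)[C@H:7]1[N:4]=[N:5][C:6](C#N)=[C:3]1C#N`. As drawn, from left to right, this step is a 1,3-dipolar cycloaddition of a diazo compound to an alkyne. The product is a ring of five atoms, in which C7 is bonded to N4 and C3, and N5 is bonded to N4 and C6. Two bonds are new on the product side: C7-C3, between the diazo carbon and one alkyne carbon, and N5-C6, between the terminal nitrogen and the other alkyne carbon. No connection between atoms is gone. C7-N4 drops to a single bond. C3-C6, a triple bond in the alkyne, is a double bond in the ring. N4 and N5 carry no formal charge in the product. C7 has four single bonds in the ring compound, to hydrogen, the tert-butyl group, N4 and C3, and it is drawn as a stereocentre of one configuration. The two cyano groups sit on adjacent ring carbons, C3 and C6. Electronic energies in the gas phase are used throughout; only the level of the energy changes: the geometries are those of B3LYP-D3(BJ)/def2-SVP; reaction energies are differences between the separate, relaxed molecules of the two sides. From B3LYP-D3(BJ)/def2-SVP to B3LYP-D3(BJ)/def2-TZVP this step's reaction energy goes from -54.5 kcal/mol to -50.4 kcal/mol; the shift is +4.1 kcal/mol. Among the 479 steps counted for this class, shifts run from +4.5 kcal/mol to +7.5 kcal/mol in eight cases of ten, with a median of +5.4 kcal/mol; among those counted, this step lies under that span. With a further step of this class in hand, add 5.4 kcal/mol to its reaction energy at B3LYP-D3(BJ)/def2-SVP to estimate the one at B3LYP-D3(BJ)/def2-TZVP; the margin is 2.1 kcal/mol, that span's farthest reach from its median; the margin tells how well the one level can stand in for the other in this class, not how accurate either is. For this step the rule yields -54.5 kcal/mol plus 5.4 kcal/mol, that is -49.1 kcal/mol, against -50.4 kcal/mol at B3LYP-D3(BJ)/def2-TZVP, 1.3 kcal/mol away, inside the margin; a step beyond the span's end nearer the median can still lie inside the margin, which is the span's longer side. On the same geometries the more reliable ωB97M-V/def2-TZVP gives this step a reaction energy of -61.4 kcal/mol.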